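Before any numbers, I look at what hangs on the reacting atoms in `C[C:6](/[CH:7]=[N:1]/c1cccc(C#N)c1)=[N+:5]=[N-:2]>>C[c:6]1[cH:7][n:1](-c2cccc(C#N)c2)[n:2][n:5]1`. The step drawn here, read from left to right, is a ring closure of an alpha-diazoimine to a 1,2,3-triazole. On the left is an open-chain molecule. C6 carries a methyl group and is joined to C7, and it is also double-bonded to N5, the inner nitrogen of the diazo group. N5 has the formal plus charge and the end nitrogen, N2, has the formal minus charge. C7 carries one hydrogen and is double-bonded to the imine nitrogen, N1. N1 carries a benzene ring, and that ring has a cyano group meta to N1. On the right is a five-membered ring of three nitrogens and two carbons, with no formal charges. The one new bond is N1-N2: the imine nitrogen and the end nitrogen of the diazo group join, and this closes the ring. No bond is gone. N1 now has three neighbours: N2, C7 and a carbon of the benzene ring. C7-C6 rises to a double bond, and N1-C7 and C6-N5 each drop to a single bond. Only the level of the energy changes: the geometries are those of B3LYP-D3(BJ)/def2-SVP; a reaction energy is the difference between the minima at the two ends of the path; all energies are electronic energies in the gas phase. The reaction energy of this step is -18.3 kcal/mol at B3LYP/def2-SVP, -19.3 kcal/mol at B3LYP-D3(BJ)/def2-SVP: a shift of -1.0 kcal/mol. For this class (38 counted steps), the shift has a median of -0.9 kcal/mol, eight of ten from -1.2 kcal/mol to -0.9 kcal/mol; among those counted, this step lies inside that span. As to a further step of the class, the reaction energy at B3LYP-D3(BJ)/def2-SVP is estimated as the one at B3LYP/def2-SVP less 0.9 kcal/mol, with a margin of 0.3 kcal/mol, that span's farthest reach from its median; such a margin covers the move from one level to the other and says nothing of the error left at the second. This step by the rule: -18.3 kcal/mol less 0.9 kcal/mol comes to -19.2 kcal/mol; the value computed at B3LYP-D3(BJ)/def2-SVP is -19.3 kcal/mol; the difference, 0.1 kcal/mol, is inside the margin.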